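What sits at the reacting atoms? In `CC(C)(C)[N:7]=[N+:2]=[N-:5]` a tert-butyl group is bonded to N7, and the chain runs on through N2, which bears the formal positive charge, to N5, which bears the formal negative charge and is bonded to N2 alone. In `FC(F)C[C:8]#[CH:4]` C4 is the alkyne carbon with a hydrogen, and C8 carries a methylene group, whose neighbouring carbon holds two fluorine atoms and a hydrogen. The product as drawn is `CC(C)(C)[n:7]1[n:2][n:5][cH:4][c:8]1CC(F)F`.

As drawn, from left to right, this step is a 1,3-dipolar cycloaddition of an azide to an alkyne.

Which bonds change? N7-C8 forms, the new bond between the nitrogen with the tert-butyl group and the alkyne carbon with the methylene group. N5-C4 forms between the far nitrogen of the azide and the alkyne carbon with the hydrogen. C8-C4, a triple bond in the alkyne, is a ring bond in the product; N7-N2 and N2-N5, drawn double in the azide, are ring bonds there too.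

What does the product carry? Its drawn ring has five atoms, and the two substituents stand on neighbouring ring atoms, N7 and C8. The formal charges of the azide are absent from it.

All barriers rest on electronic energies from B3LYP-D3(BJ)/def2-SVP; the structures are the gas-phase ones throughout, and a solvent model is laid on them in single-point calculations; each barrier stands above the separated molecules. In the gas phase this step's barrier is 14.8 kcal/mol; in a conductor-like polarizable continuum model of toluene it is 15.8 kcal/mol, a shift of +1.0 kcal/mol with the change of medium. Looking at all 486 counted steps of this class, the shift of the barrier has +1.1 kcal/mol as its median and +0.6 kcal/mol to +1.7 kcal/mol as the span of eight in ten; this step, itself counted, lies within that span. When a further step of the class is taken up, to get the barrier in the conductor-like model of toluene, add 1.1 kcal/mol to the one in the gas phase; the margin that goes with the estimate is 0.6 kcal/mol, the span's greatest distance from the median; that margin is on the change of medium alone; at 0.6 kcal/mol the margin is over half of the median's 1.1 kcal/mol: the rule says which way the barrier shifts rather than how far. Carried out on this step, the rule gives 14.8 kcal/mol plus 1.1 kcal/mol, that is 15.9 kcal/mol, and the calculation in the conductor-like model of toluene has 15.8 kcal/mol; the two lie 0.1 kcal/mol apart, inside the margin; had nothing been added, 1.0 kcal/mol would lie between the two.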